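`FC(F)(F)c1ccc([C:5](=[O:8])/[CH:2]=[C:1](/C(F)(F)F)[O:3][SiH3:7])cc1`

O8-Si7 forms and O3-Si7 breaks in this reaction: `FC(F)(F)c1ccc([C:5](=[O:8])/[CH:2]=[C:1](/C(F)(F)F)[O:3][SiH3:7])cc1>>FC(F)(F)c1ccc(/[C:5]([O:8][SiH3:7])=[CH:2]/[C:1](C(F)(F)F)=[O:3])cc1`. Which of the two is there on the left? O3-Si7 is, so you begin with the silyl group on O3. O3 is bonded to C1, which also carries a trifluoromethyl group. C1 is double-bonded to C2, and C2, with its one hydrogen, is joined to C5. And C5? It is a carbonyl carbon, double-bonded to O8 and carrying the para-trifluoromethylphenyl ring. So you have the silyl ether of an enol at one end of the chain and a ketone at the other, linked through C2.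

Now read the right side. The silyl group stands on O8, so O8-Si7 is the new bond and O3-Si7 is lost. What has to happen to the rest of the chain? Count the double bonds: you find two on each side, but at different places. C1-O3 rises to a double bond, and so does C5-C2. C2-C1 drops to a single bond, and so does O8-C5. The silicon has passed from one oxygen to the other, across the three carbons C1, C2 and C5, and the ketone has changed ends: on the left its carbonyl carbon bears the aryl ring, on the right the trifluoromethyl group. Does any atom leave the molecule? None does: reactant and product are isomers, and this is one step, with one saddle point between two minima.

How high is the pass that the silicon has to cross? Each number in a solvent rests on single points at the gas-phase geometries, in electronic energy at B3LYP-D3(BJ)/def2-SVP, and is set against the gas phase; the barrier is counted from the minimum at the reactant end of the path; up to 0.5 kcal/mol counts as about the same. The calculation gives this step a barrier of 6.4 kcal/mol in the gas phase. For acetonitrile, the conductor-like model lowers the barrier by 1.1 kcal/mol; SMD lowers it by 1.3 kcal/mol. For toluene, the conductor-like model lowers the barrier by 0.6 kcal/mol; SMD lowers it by 0.5 kcal/mol: the second counts as about the same as in the gas phase. Between the two solvents in the conductor-like model the barrier differs by 0.5 kcal/mol, which counts as about the same. The charges are IAO charges. The labelled atoms as drawn are the two oxygens O3 and O8, the silicon Si7 and the chain carbons C1, C2 and C5, and at them O8-Si7 forms, O3-Si7 breaks, C5-C2 and C1-O3 rise to double bonds, and O8-C5 and C2-C1 drop to single bonds. At the transition state the labelled atoms bear about as much charge, signs aside, as at the reactant end of the path. Of every 100 steps computed alike whose labelled atoms bear about as much charge, signs aside, at the transition state, acetonitrile in the conductor-like model lowers the barrier in 46, leaves it about the same in 36 and raises it in 18: this step is one of the 46 with the lower barrier; in SMD acetonitrile lowers this step's barrier.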